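`O=[S@:6]1[O:9][CH2:3][CH:8]=[CH:5][C@H:4]1C1CCCC1>>O=[S:6]=[O:9].C1CCC(/[CH:4]=[CH:5]/[CH:8]=[CH2:3])C1`

`CC(=O)c1ccc([C@H:4]2[CH:5]=[CH:8][CH2:3][O:9][S@:6]2=O)cc1>>CC(=O)c1ccc(/[CH:4]=[CH:5]/[CH:8]=[CH2:3])cc1.O=[S:6]=[O:9]`

Each of the two reactions drawn here, read from left to right, is a retro-hetero-Diels-Alder loss of sulfur dioxide from a sultine to a diene.

The single change between the two structures is the group on C4: a cyclopentyl ring in the cyclopentyl member, and a benzene ring carrying an acetyl group in the 4-acetylphenyl member. Everything else in the two reactants is common to both. Each reactant is a six-membered ring built from S6, O9, C3, C8, C5 and C4. Sulfur S6 carries an exocyclic oxygen beside its ring bonds to O9 and C4. C3 is a methylene carbon bonded to O9, C5 and C8 are the two carbons of the ring's double bond, and C4 bears one hydrogen. As drawn, C4 and S6 are both stereocentres.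

In both members, C4-S6 and C3-O9 break, and the ring comes apart into two molecules. C4-C5 rises to a double bond. C8-C3 rises to a double bond. C5-C8 drops to a single bond. O9-S6 rises to a double bond.

The changed group is bonded directly to C4, an atom at one end of a breaking bond. In the cyclopentyl member the link to C4 runs through a saturated ring carbon; in the 4-acetylphenyl member it runs through a carbon of the benzene ring, with the acetyl group at the position opposite. The products are sulfur dioxide, which holds S6 and O9, and an open-chain diene running C3, C8, C5, C4, with a terminal methylene at C3 and the group on C4, drawn trans to C8 across C4-C5.

At 1.0 kcal/mol or less a gap counts as too close to call; every barrier below is an electronic energy at B3LYP-D3(BJ)/def2-SVP; either member's barrier starts from the reactant at its lowest located minimum; no structure is optimised anew in the solvent model: the geometries are the gas-phase ones. In the gas phase the barrier is 20.3 kcal/mol for the cyclopentyl member and 18.1 kcal/mol for the 4-acetylphenyl member; the gap is 2.2 kcal/mol, and the lower barrier is the 4-acetylphenyl member's. In a conductor-like polarizable continuum model of toluene the calculation gives 19.8 kcal/mol for the cyclopentyl member and 17.6 kcal/mol for the 4-acetylphenyl member; the 4-acetylphenyl member's is the lower by 2.2 kcal/mol. With the change of medium the cyclopentyl member's barrier moves by -0.5 kcal/mol and the 4-acetylphenyl member's by -0.5 kcal/mol: taken as the 4-acetylphenyl member's barrier less the cyclopentyl member's, the gap is -2.2 kcal/mol before the change and after, the same to the tenth. Across 240 counted pairs of 221 reactions in this class, a gap moves by 0.2 kcal/mol in the median where a barrier moves by 0.3 kcal/mol (sizes alone), and by 0.4 kcal/mol or less in eight pairs of ten; the order that is called in the gas phase, in 117 pairs, stands in the conductor-like model of toluene in 112, is turned round in none and is too close to call in 5; this pair is one of those counted. With a further pair of the class in view, the gap in the gas phase stands for the gap in the conductor-like model of toluene, give or take 0.4 kcal/mol in eight cases of ten; a barrier by itself moves by 0.3 kcal/mol in the median, more than a gap (0.2 kcal/mol) but less than twice as far; none of these numbers says how accurate the continuum model is. This pair's own move of the gap, 0.0 kcal/mol, lies within the 0.4 kcal/mol that covers eight cases of ten; the order of the two holds, with the 4-acetylphenyl member the lower in the gas phase as in the conductor-like model of toluene.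

How often such an estimate holds was counted on some computed cases of the class; for further cases it may hold less often.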